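Bonds to make and to change for `CO[c:9]1[cH:1][cH:4]oc(=O)[cH:5]1.C[C:6]#[C:3]C>>CO[C:9]1=[CH:1][C@H:4]2OC(=O)[C@@H:5]1[C:6](C)=[C:3]2C`: C5-C6 and C4-C3 are the two to make, C9-C1, C5-C9, C1-C4 and C6-C3 change order, and no bond on the list breaks outright. The step drawn here, read from left to right, is a Diels-Alder reaction of a 2-pyrone with an alkyne.

The pyrone `CO[c:9]1[cH:1][cH:4]oc(=O)[cH:5]1` is a six-membered ring of five carbons and one oxygen. Going round it: C4 carries one hydrogen and is bonded to the ring oxygen, that oxygen to the carbonyl carbon, and the carbonyl carbon to C5, which carries one hydrogen. C5 is bonded to C9, which carries the methoxy group, C9 to C1, which carries one hydrogen, and C1 back to C4. Written with alternating bonds, the carbon stretch C4, C1, C9, C5 has double bonds at C1-C4 and C5-C9 and a single bond at C9-C1. Its two ends are C4, next to the ring oxygen, and C5, next to the carbonyl carbon. The alkyne `C[C:6]#[C:3]C` is symmetric as drawn: C6 and C3 share the triple bond, and each carries one methyl group.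

In the step, C5-C6 forms and C4-C3 forms. C1-C4 drops to a single bond, C5-C9 drops to a single bond, C9-C1 rises to a double bond, and the triple bond C6-C3 becomes a double bond. New in the product `CO[C:9]1=[CH:1][C@H:4]2OC(=O)[C@@H:5]1[C:6](C)=[C:3]2C` is a six-membered carbocycle made of C4, C1, C9, C5, C6 and C3, with the ring oxygen and the carbonyl group now forming a bridge between C4 and C5, each of which bears one hydrogen.

Both barriers are electronic energies in the gas phase, counted from the separated molecules, on geometries from B3LYP-D3(BJ)/def2-SVP. +4.3 kcal/mol: by so much this step's barrier moves from B3LYP-D3(BJ)/def2-SVP, 25.0 kcal/mol, to ωB97M-V/def2-TZVP, 29.3 kcal/mol. Among the 163 steps of its class computed alike the median move is +4.7 kcal/mol; between +4.0 kcal/mol and +7.1 kcal/mol lie eight of ten: this step lies inside that span. Add the class's median to a barrier at B3LYP-D3(BJ)/def2-SVP: in eight of ten or more of these steps the sum lay within 2.4 kcal/mol of the barrier at ωB97M-V/def2-TZVP; on a next step of the class allow for as much. For this step the sum is 29.7 kcal/mol and the barrier at ωB97M-V/def2-TZVP 29.3 kcal/mol: 0.4 kcal/mol apart, within the allowance; without the median added the miss is 4.3 kcal/mol; this step is one of the 163 steps counted.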